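`Cl[C:2](=[CH2:1])[CH:5]=[O:8].C1CO[CH:7]=[CH:9]C1`

Two bonds have to be made here, C1-C9 and O8-C7, and the reaction as drawn is `Cl[C:2](=[CH2:1])[CH:5]=[O:8].C1CO[CH:7]=[CH:9]C1>>Cl[C:2]1=[CH:5][O:8][C@@H:7]2OCCC[C@@H:9]2[CH2:1]1`. The step drawn here, read from left to right, is a hetero-Diels-Alder reaction of a heterodiene with an alkene.

Get the heterodiene straight: it is the four-atom chain C1, C2, C5, O8. C1 is a terminal methylene carbon, doubly bonded to C2. C2 carries the chlorine and is singly bonded to C5. C5 is a formyl carbon with one hydrogen, doubly bonded to O8. The alkene partner is a six-membered ring with one oxygen and one double bond, between C7 and C9. C7 has one hydrogen and is bonded directly to the ring oxygen. C9 also has one hydrogen and is bonded to a ring methylene. Three methylene groups complete the ring from C9 round to that oxygen.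

Nothing is drawn as breaking outright. C1-C2 drops to a single bond, C5-O8 drops to a single bond, C9-C7 drops to a single bond, and C2-C5 rises to a double bond. At the transition state, the reacting atoms C1, C2, C5, O8, C7 and C9 form a ring of six atoms, and the transition state is endo.

The product has a new six-membered ring containing O8 and the C2-C5 double bond, fused to the original ring at C7 and C9. C7 now bears two oxygens and one hydrogen, C9 now bears the methylene C1, and both are stereocentres as drawn.

Barriers from the separated molecules, in electronic energy, in the gas phase, on geometries optimised at B3LYP-D3(BJ)/def2-SVP. This step's barrier is 21.3 kcal/mol at B3LYP/def2-SVP and 12.8 kcal/mol at B3LYP-D3(BJ)/def2-SVP: it moves by -8.5 kcal/mol. Over 153 steps of the class, computed alike, that change has a median of -7.4 kcal/mol; its middle eight tenths run from -8.5 kcal/mol to -6.5 kcal/mol: this step lies at the lower edge of that span. Add the class's median to a barrier at B3LYP/def2-SVP: in eight of ten or more of these steps the sum lay within 1.1 kcal/mol of the barrier at B3LYP-D3(BJ)/def2-SVP; on a next step of the class allow for as much. Tried on this step: 13.9 kcal/mol expected, 12.8 kcal/mol found at B3LYP-D3(BJ)/def2-SVP: off by 1.1 kcal/mol, inside the allowance. B3LYP-D3(BJ)/def2-SVP puts this step's barrier too low: on the same geometries ωB97M-V/def2-TZVP gives 21.1 kcal/mol.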